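How far along its path does the saddle point of `C[c:7]1[cH:1][cH:9]c(=O)o[cH:8]1.c1coc([C:5]#[CH:2])c1>>C[C:7]1=[CH:1][C@@H:9]2C(=O)O[C@H:8]1[C:5](c1ccco1)=[CH:2]2` lie, and where does that stand among steps of the same kind?

Two bonds have to be made here, C9-C2 and C8-C5, each joining a carbon of one molecule to a carbon of the other.

The step drawn here, read from left to right, is a Diels-Alder reaction of a 2-pyrone with an alkyne.

Take the molecules one at a time. On the left, `Cc1ccc(=O)oc1` is a six-membered ring of five carbons and one oxygen, a cyclic ester with a methyl group on the ring. Beside it, `C#Cc1ccco1` is a furan, a five-membered ring with one oxygen, carrying an ethynyl group.

Now draw out the double bonds of the pyrone. C9-C1 and C7-C8 are the double bonds, and C1-C7 is the single bond between them. The ends of this four-carbon run, C9 and C8, are the atoms that receive the new bonds. The alkyne offers its two carbons, C2 and C5.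

What has to give way? Nothing is cut outright; four bonds change their order. C9-C1 drops to a single bond, C7-C8 drops to a single bond, and C1-C7 rises to a double bond. In the alkyne, C2-C5 goes from a triple bond to a double bond.

Next, look at what sits on each reacting atom. C9 carries a hydrogen and is bonded to the carbonyl carbon of the ester group. C8 carries a hydrogen and is bonded to the ring oxygen. C7, the neighbour of C8, carries the methyl group, and C1 carries a hydrogen. On the alkyne, C2 is the terminal carbon with its hydrogen, and C5 carries the furan ring, attached through the furan carbon next to the furan oxygen.

The drawing therefore pairs C9, beside the carbonyl carbon, with the hydrogen-bearing C2, and it pairs C8, beside the ring oxygen and the methyl-bearing C7, with the furan-bearing C5.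

In the product, `C[C:7]1=[CH:1][C@H:9]2[CH:2]=[C:5](c3ccco3)[C@@H:8]1OC2=O`, C9 and C8 are saturated carbons with one hydrogen each, linked by three bridges: the ester group, the C1-C7 double bond and the C2-C5 double bond. The methyl group stays on C7, and the furan ring stays on C5.

Energies are electronic, at B3LYP-D3(BJ)/def2-SVP in the gas phase, counted from the complex of the two partners; how far a bond has come means the share made of its change in Wiberg bond order between the path's two ends. 24.2 kcal/mol up to the saddle point, -33.3 kcal/mol from end to end of the path. The saddle point in numbers: C9-C2 2.22 Å (bond order 0.33) and C8-C5 2.26 Å (bond order 0.31). At the saddle point the two forming bonds have come 32% of their way on the mean; its class, 234 steps computed alike, has a median of 33%, with eight of ten from 31% to 35%: this step lies at the lower edge of that span, within a point of its end. Halved at the median of their reaction energies, -32.0 kcal/mol, these steps show a median of 32% at the saddle points of the more downhill half and of 34% in the other half: in this class the bonds have come less far at the saddle points of the more downhill steps; this step is of the more downhill half. Over 159 classes computed alike the classes' saddle points lie at a median of 26% in the most downhill third of the classes, by their median reaction energies (-108.0 kcal/mol to -34.6 kcal/mol), of 39% in the middle third and of 51% in the third at the uphill end (-9.5 kcal/mol to +38.3 kcal/mol); this step's class, at -32.0 kcal/mol, stands in the middle third; for related steps textbooks know this direction, the more downhill the earlier the saddle point, as the Hammond postulate. On a next step of this step's class allow for 2 points to either side of the class's median: eight of ten or more of its steps lie within that; less far the more downhill that next step is.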